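Let us start with what stands on the board. The reactant `C[C:1]1(OO)[O:3]C[CH:9](C)[O:7]1` is a five-membered ring that holds two oxygens, O3 and O7, both bonded to C1. C1 also carries a methyl group and a hydroperoxy group. O7 is bonded on its other side to C9, which bears a methyl group, and a methylene carbon joins C9 to O3. The products are `C[C:1](OO)=[O:7]` and `C[CH:9]1C[O:3]1`. To get there, C9-O7 breaks, O3-C1 breaks and C9-O3 forms, so a three-membered ring closes around O3. C1-O7 rises to a double bond. The reacting atoms C1, O3, C9 and O7 make up a ring of four atoms at the transition state.

What would one expect from the drawing alone? The forecaster reasoned that the positive charge growing on C1 would be shared by O7 and the hydroperoxy oxygen, so that the ring should open at the acetal carbon at the start. It reasoned that O3 could reach C9 from the side opposite O7 only once freed from C1. The path was therefore expected to run in two stages through a single transition state, ring opening and then displacement at C9. Within the displacement, the forecaster thought that O7 would be pulled away by its collapse to the carbonyl oxygen, so that C9-O7 should go before C9-O3 closes. The forecaster judged that the transition state would be late, since the fragmentation should cost energy and the small ring would only be forming there. For the barrier, it reasoned that an unassisted fragmentation through charge-separated structures should be costly, and it named a figure.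

Now we walk the path. A word on conventions: what follows is electronic energy at B3LYP-D3(BJ)/def2-SVP in the gas phase wherever nothing else is named, with each barrier counted from the minimum at the reactant end of the path. And on how we count bonding: the bond orders are of Wiberg's kind, in the IAO basis and the charges are IAO charges.

We look at the three changing bonds on the way up: at 24% of the stretch of the path in which the bonds change the electronic energy at B3LYP-D3(BJ)/def2-SVP in the gas phase is 47.7 kcal/mol above the minimum at the reactant end of the path, with C9-O3 at 2.23 Å (bond order 0.07), C9-O7 at 2.10 Å (0.62), O3-C1 at 1.44 Å (0.89). Where is the top? The calculation answers that the transition state lies at 54% of the stretch of the path in which the bonds change. On its position: the blind forecast that the transition state would be late does not hold: judged by how far the bond changes have come, the transition state is central. At that point at the transition state, C9-O3 is less advanced than C9-O7, and at the transition state, O3-C1 is less advanced than C9-O7.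

How high is it? The climb comes out as a barrier of 70.8 kcal/mol in electronic energy above the minimum at the reactant end of the path at B3LYP-D3(BJ)/def2-SVP in the gas phase. On the same geometries, the second level gives a barrier of 74.2 kcal/mol in electronic energy above the minimum at the reactant end of the path at ωB97M-V/def2-TZVP//B3LYP-D3(BJ)/def2-SVP in the gas phase. As to the height, the blind forecast of 42.0 kcal/mol for the barrier in electronic energy above the minimum at the reactant end of the path at B3LYP-D3(BJ)/def2-SVP in the gas phase lies 28.8 kcal/mol under the calculated value.

Past the top, we watch the three-membered ring and what is left of the link from O3 to C1: at 75% of the stretch of the path in which the bonds change the electronic energy at B3LYP-D3(BJ)/def2-SVP in the gas phase is 54.4 kcal/mol above the minimum at the reactant end of the path, with C9-O3 at 1.74 Å (bond order 0.73), C9-O7 at 2.52 Å (0.03), O3-C1 at 1.84 Å (0.31).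

Which bond goes when? For the bond to O7, C9-O7 is half changed at 39% of the stretch of the path in which the bonds change. For the new bond, C9-O3 is half changed at 58% of that stretch. Regarding the sequence at C9, the blind forecast that C9-O7 would change before C9-O3 along the path holds: along the path C9-O3 lags behind C9-O7. For the two breaking bonds, along the path C9-O7 changes before O3-C1. The blind forecast that the ring would open first at C1 therefore does not hold. The blind forecast that the path would run in two stages does not hold: the path runs in one stage.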